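How does `C/[N:4]=[NH+:6]\[N-:1]O.[H][H]>>C[NH:4][NH:6][NH:1]O` run, and what does it cost?

On first sight of these structures the forecaster thought of a concerted addition of dihydrogen across the two ends of a dipole. Let us read the drawing slowly. Partner A is `C/[N:4]=[NH+:6]\[N-:1]O`, which bears N1, N4 and N6, and partner B is `[H][H]`, which bears Ha and Hb. N1 carries the formal negative charge and the hydroxyl group. N6, in the middle of the chain, carries a proton and the formal positive charge. N4 carries the methyl group and is drawn with a double bond to N6. In the product each end nitrogen has taken up one hydrogen, Hb on N1 and Ha on N4, so two bonds form and Hb-Ha breaks. N6-N4 drops to a single bond. The atoms N1, N6, N4, Ha and Hb make up a ring of five atoms at the transition state.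

The forecaster reasoned that the negative charge and the lone pair on N1 would make it the nucleophilic end of the dipole. It expected N1 to donate into the antibonding orbital of the hydrogen molecule, and it expected the N1-Hb bond to be the more advanced of the two new bonds. The forecaster thought that N4 would accept Ha in a hydride-like way, and that the N4-Ha bond would be the longer one at the transition state. The forecaster pictured both new bonds partly formed and the Hb-Ha bond stretched, and it concluded that the transition state should sit near the middle of the path. The forecaster judged the dipole to be a reactive one and dihydrogen to be a poor partner for it. It expected these two judgements to pull against each other in the barrier.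

Now to the calculation, beginning with the hydrogen molecule that has to come apart. Its path opens with Hb-Ha at 0.76 Å at the reactant end of the path, and next comes Hb-Ha at 0.95 Å at the transition state.

Then the new bond at N1. Against N1-Hb at 1.03 Å at the product end of the path, the optimised structure has N1-Hb at 1.60 Å at the transition state. The forecast of 1.35 Å for N1-Hb was 0.25 Å too short.

The new bond at N4 gets the same treatment. Against N4-Ha at 1.03 Å at the product end of the path, the same structure has N4-Ha at 1.52 Å at the transition state. The forecast of 1.55 Å for N4-Ha was 0.03 Å too long, which counts as a hit. N1-Hb at the transition state, 1.60 Å, is longer than N4-Ha, 1.52 Å. The guess that N4-Ha would be the longer new bond does not hold.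

Lengths are one measure, and bond orders are another. By bond order is meant the Wiberg bond order in the IAO basis, by charge the IAO charge, at B3LYP-D3(BJ)/def2-SVP. The three bonds that form and break show an N1-Hb bond order of 0.35 at the transition state, an N4-Ha bond order of 0.36 and an Hb-Ha bond order of 0.56. The nitrogen chain between the two ends shows an N1-N6 bond order of 1.25 and an N6-N4 bond order of 1.24. Bond by bond, N1-Hb stands at 37% of its change in bond order, N4-Ha stands at 40% of its change in bond order, and Hb-Ha stands at 43% of its change in bond order. On average the three forming and breaking bonds stand at 40% of their change in bond order, and the step has a synchronicity of 0.97 at the transition state. As to the look of the saddle point, the blind forecast that the transition state would be central holds: the transition state is central. The path has a single stage.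

That leaves the cost. Unless something else is named, an energy here is an electronic energy at ωB97M-V/def2-TZVP on geometries from B3LYP-D3(BJ)/def2-SVP in the gas phase, and a barrier is counted from the complex of the two partners. The frontier orbitals come in here. Partner A offers the HOMO of partner A at -5.4 eV at B3LYP-D3(BJ)/def2-SVP and the LUMO of partner A at -0.6 eV at B3LYP-D3(BJ)/def2-SVP. Partner B offers the HOMO of partner B at -11.6 eV at B3LYP-D3(BJ)/def2-SVP and the LUMO of partner B at 1.9 eV at B3LYP-D3(BJ)/def2-SVP. The gap from the HOMO of partner B to the LUMO of partner A at B3LYP-D3(BJ)/def2-SVP, 11.0 eV, is larger than the gap from the HOMO of partner A to the LUMO of partner B at B3LYP-D3(BJ)/def2-SVP, 7.3 eV. Across the step stands a -32.8 kcal/mol reaction energy in electronic energy between the minima at the two ends of the path at ωB97M-V/def2-TZVP//B3LYP-D3(BJ)/def2-SVP in the gas phase. The climb itself comes to a 39.4 kcal/mol barrier in electronic energy above the complex of the two partners at ωB97M-V/def2-TZVP//B3LYP-D3(BJ)/def2-SVP in the gas phase. The blind forecast of 24.0 kcal/mol for the barrier in electronic energy above the complex of the two partners at ωB97M-V/def2-TZVP//B3LYP-D3(BJ)/def2-SVP in the gas phase was 15.4 kcal/mol too low.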